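You have two bonds to find in `CC(C)(C)/[CH:6]=[CH:4]/[CH2:9][O:2][C:3](C(F)(F)F)=[NH:8]>>CC(C)(C)[C@H:6]([CH:4]=[CH2:9])[NH:8][C:3](C(F)(F)F)=[O:2]`: N8-C6 has to be made and O2-C9 has to be broken. As drawn, from left to right, this step is a [3,3]-sigmatropic rearrangement of an allylic imidate to an amide (the Overman type). What is the molecule on the left? It is the imidate `CC(C)(C)/[CH:6]=[CH:4]/[CH2:9][O:2][C:3](=[NH:8])C(F)(F)F`. Its C3 carries the trifluoromethyl group, a double bond to N8 and a single bond to O2, and N8 bears one hydrogen. O2 is bonded to the methylene carbon C9, and C9 is bonded to C4. C4 and C6 share a double bond, drawn trans, and each of them bears one hydrogen. C6 also carries a tert-butyl group. And what do you find on the right? There stands the amide `[CH2:9]=[CH:4][C@H:6]([NH:8][C:3](=[O:2])C(F)(F)F)C(C)(C)C`. Its N8 links C3 to C6, and C6 is now a stereocentre, drawn in one configuration, with N8, C4, the tert-butyl group and one hydrogen around it. Where are the double bonds now? C3-O2 rises to a double bond while N8-C3 drops to a single bond, which gives the amide its carbonyl group. C9-C4 rises to a double bond while C4-C6 drops to a single bond, which leaves C9 as a methylene end on a vinyl group. The energies are electronic, in the gas phase; one set of geometries, optimised at B3LYP-D3(BJ)/def2-SVP, serves both levels; a reaction energy is the difference between the reactant and the product, each at its lowest located minimum. At B3LYP-D3(BJ)/def2-SVP this step's reaction energy is -18.3 kcal/mol; at B3LYP-D3(BJ)/def2-TZVP it is -16.0 kcal/mol; the shift is +2.3 kcal/mol. Among the 279 steps counted for this class, shifts run from +0.6 kcal/mol to +2.5 kcal/mol in eight cases of ten, with a median of +1.6 kcal/mol; this step, one of those counted, lies inside that span. As to a further step of the class, the reaction energy at B3LYP-D3(BJ)/def2-TZVP is estimated as the one at B3LYP-D3(BJ)/def2-SVP plus 1.6 kcal/mol, allowing 1.0 kcal/mol, that span's farthest reach from its median; it is the shift's spread that the margin measures: how near either level comes to the true value is another matter. For this step the rule yields -18.3 kcal/mol plus 1.6 kcal/mol, that is -16.7 kcal/mol, against -16.0 kcal/mol at B3LYP-D3(BJ)/def2-TZVP, a gap of 0.7 kcal/mol, inside the margin.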